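`[CH:8]#[CH:5].C1CC1O[BH:9]OC1CC1>>C1CC1O[B:9](OC1CC1)[CH:8]=[CH2:5]`

`[CH:8]#[CH:5].Clc1cccc(O[BH:9]Oc2cccc(Cl)c2)c1>>Clc1cccc(O[B:9](Oc2cccc(Cl)c2)[CH:8]=[CH2:5])c1`

Read from left to right, both reactions drawn here are of one class: each is a hydroboration of an alkyne by a free monomeric borane, boron and hydrogen adding to one side over four centres.

The single change between the two structures is the group on the oxygen atoms of the borane: a cyclopropyl group in the cyclopropyl member, a 3-chlorophenyl group in the 3-chlorophenyl member. Each borane carries two such groups, alike, one on each of its two oxygen atoms. The cyclopropyl group is a saturated ring of three carbon atoms, joined to oxygen through one ring carbon. The 3-chlorophenyl group is a benzene ring of six carbon atoms, joined to oxygen through one ring carbon, with the chlorine atom meta to that carbon. The rest of each borane is B9, bonded to the two oxygen atoms and to H9. The partner in both members is acetylene, with C8 and C5 joined by a triple bond, each carrying one hydrogen. In both reactions two bonds form, C8-B9 and C5-H9, and one breaks, B9-H9; C8-C5, drawn triple in the alkyne, is drawn double in the product. The changed group stands on none of the atoms B9, C8, C5 and H9, but on an atom next to one of them: an oxygen atom lies between it and B9, and that oxygen keeps its two bonds as drawn. Each product is a vinylboronic ester, in which B9 holds its two oxygen atoms and C8, and C5 is a methylene end carrying the former H9.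

No structure is optimised anew for either level: the geometries are those of B3LYP-D3(BJ)/def2-SVP; the kind of energy and the medium stay the same throughout: electronic energy, in the gas phase; the zero of both barriers is the separated molecules; at 1.0 kcal/mol or less a gap counts as too close to call.

For the cyclopropyl member the barrier at M06-2X/def2-TZVP is 31.9 kcal/mol, for the 3-chlorophenyl member it is 24.8 kcal/mol; between the two lies a gap of 7.1 kcal/mol, the 3-chlorophenyl member being the lower.

At ωB97M-V/def2-TZVP one finds a barrier of 31.6 kcal/mol for the cyclopropyl member and of 24.2 kcal/mol for the 3-chlorophenyl member, a gap of 7.4 kcal/mol with the 3-chlorophenyl member as the lower.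

Between M06-2X/def2-TZVP and ωB97M-V/def2-TZVP the two barriers move by -0.3 kcal/mol (the cyclopropyl member) and -0.6 kcal/mol (the 3-chlorophenyl member); with its sign, as the 3-chlorophenyl member's barrier less the cyclopropyl member's, the gap reads -7.1 kcal/mol and then -7.4 kcal/mol: a move of 0.3 kcal/mol.

Over 44 counted pairs, made of 38 reactions of this class, the sizes of the moves have these medians: 0.3 kcal/mol for a barrier, 0.2 kcal/mol for a gap; for eight of ten gaps the move is 0.4 kcal/mol or less; the order that is called at M06-2X/def2-TZVP, in 26 pairs, stands at ωB97M-V/def2-TZVP in 23, is turned round in none and is too close to call in 3; this pair is one of those counted.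

When a further pair of the class is taken up, what the gap is at M06-2X/def2-TZVP serves as the estimate at ωB97M-V/def2-TZVP, and eight of ten stay within 0.4 kcal/mol of that; against a gap's 0.2 kcal/mol, a barrier's own median move is 0.3 kcal/mol: more, but not twice as much; what is counted is what the change of level does to a pair's gap, not the error of either level.

With 0.3 kcal/mol, the move of this pair's gap lies within the allowance of 0.4 kcal/mol; and the order stands: the lower barrier is the 3-chlorophenyl member's at M06-2X/def2-TZVP and at ωB97M-V/def2-TZVP.

How often such an estimate holds was counted on some computed cases of the class; for further cases it may hold less often.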